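`O=[C:8]=[CH:6]Br.COC(=O)[CH:5]=[O:3]`

The bromine sits on C6, the terminal carbon of the ketene `O=[C:8]=[CH:6]Br`, and C6 also carries one hydrogen. Next to it stands C8, the central ketene carbon, which holds the ketene oxygen by a double bond. The other molecule, `COC(=O)[CH:5]=[O:3]`, is an aldehyde: C5 carries one hydrogen and the ester group, and O3 is the aldehyde oxygen. The whole change is drawn as `O=[C:8]=[CH:6]Br.COC(=O)[CH:5]=[O:3]>>COC(=O)[C@@H:5]1[C@H:6](Br)[C:8](=O)[O:3]1`. C6-C5 forms and C8-O3 forms, which joins the two molecules at both ends. C6-C8 drops to a single bond, and C5-O3 drops to a single bond. The product is a lactone with a four-membered ring. The ketene oxygen stays on C8 as the lactone carbonyl, and the ester group stays outside the ring.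

Both rival paths change these same four bonds, so the list of bonds does not tell them apart. They go by the names of their products. The ester group on C5 and the bromine on C6 can end up on the same side of the ring or on opposite sides. The cis lactone `COC(=O)[C@H]1OC(=O)[C@H]1Br` has them on the same side, and the trans lactone `COC(=O)[C@H]1OC(=O)[C@@H]1Br` has them on opposite sides.

From the structures one would expect the aldehyde to approach the ketene roughly at right angles to the ketene plane. The forecaster reasoned that the group on C6 facing the aldehyde at that stage would end up cis to the ester group on C5. The forecaster argued that the packing of the groups at that stage would decide which way C6 turns, and that the finished ring would hardly register. In the cis arrangement the lone pairs of the bromine could sit over C5 and near the ester carbonyl. With the bromine on the ester side, the hydrogen on C6 should point toward the forming C8-O3 bond at little cost. The trans arrangement should push the bromine toward the lone pairs of the two oxygens, which should raise the barrier slightly. The forecaster expected that the cis path would have the lower barrier.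

Barriers are counted from the separated molecules; unless something else is named they are given in electronic energy, in the gas phase, at ωB97M-V/def2-TZVP//B3LYP-D3(BJ)/def2-SVP. The blind forecast that the cis lactone path would have the lower barrier does not hold: the barrier in electronic energy above the separated molecules at ωB97M-V/def2-TZVP//B3LYP-D3(BJ)/def2-SVP in the gas phase on the cis lactone path, 17.9 kcal/mol, and that on the trans lactone path, 18.0 kcal/mol, are about the same.

The gap between the two paths is the next question. The barrier in electronic energy above the separated molecules at ωB97M-V/def2-TZVP//B3LYP-D3(BJ)/def2-SVP in the gas phase of the trans lactone path and that of the cis lactone path lie 0.1 kcal/mol apart, which counts as about the same. On these figures, the cis lactone path and the trans lactone path lie too close to name a winner.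

The two transition states come next, and each has the ester carbonyl s-trans to the reacting C5-O3 double bond in the optimised structures. For the progress of the forming bonds, bond orders are Wiberg bond orders in the IAO basis, at B3LYP-D3(BJ)/def2-SVP. As to the position along the path, the transition state is early in both paths. Within one path the two forming bonds can be compared directly, and at the transition state of the cis lactone path, C8-O3 and C6-C5 are about equally far along. Across the pair, the two paths are about the same in the mean share of their change in bond order that the two forming bonds have made, the share of its change in bond order that C6-C5 has made, the share of its change in bond order that C8-O3 has made and the synchronicity, all at the transition state.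

The products are the remaining point of comparison. The reaction energy in electronic energy between the separate, relaxed molecules of the two sides at ωB97M-V/def2-TZVP//B3LYP-D3(BJ)/def2-SVP in the gas phase on the cis lactone path, -38.9 kcal/mol, and that on the trans lactone path, -39.0 kcal/mol, are about the same. A second pair of barriers completes the account, and the barrier in electronic energy above the separated molecules at B3LYP-D3(BJ)/def2-SVP in the gas phase on the cis lactone path, 12.6 kcal/mol, and that on the trans lactone path, 12.8 kcal/mol, are about the same.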